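Look at the reactant `C=N[N:6](N)/[CH:3]=[CH:5]/C=O` the way the forecaster did on a first reading. The forecaster thought at once of a chain running from N6 through the carbon-carbon double bond to the formyl group, and it reasoned that the lone pair on N6 would be spread along that chain toward the carbonyl oxygen.

What has to happen on the way to `C=N[N@+:6]1(N)[CH-:3][C@@H:5]1C=O`? Read it off the drawings. N6 carries an amino group and an imino substituent and is already bonded to C3. The new bond N6-C5 forms, so a ring of three atoms closes from N6, C3 and C5. C5 is the carbon that bears the aldehyde. In the product as drawn, N6 has a formal positive charge, and C3 has a formal negative charge. The labelled reaction is `C=N[N:6](N)/[CH:3]=[CH:5]/C=O>>C=N[N@@+:6]1(N)[C@@H:5](C=O)[CH-:3]1`.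

Now the reasoning about cost. The forecaster argued that closing the ring would destroy the spreading of the lone pair and would turn a flat nitrogen into a tetrahedral one. It reasoned that a small ring holding a positive nitrogen would cost further energy. The forecaster judged that the negative carbon would get only some help from the neighbouring positive nitrogen, and that the aldehyde could no longer share that negative charge once C5 is saturated. In the forecaster's view the two substituents on N6 would do little for a positive charge there. It also expected the separated charges to go unsupported with no surrounding medium. From all this the forecaster concluded that the step should be steeply uphill, with a high barrier. It inferred that the transition state would look like the product, with the ring almost closed and the forming bond already short.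

Now you turn to the calculation, geometry first. How close has the nitrogen come to the aldehyde-bearing carbon at the saddle point? The calculation gives N6-C5 at 1.75 Å at the transition state, and the forecast of 1.80 Å for N6-C5 came out 0.05 Å too long, which counts as a hit. For reference, the calculation puts N6-C5 at 1.48 Å at the product end of the path.

How much bonding goes with that distance? A word on terms: by bond order is meant the Wiberg bond order in the IAO basis, by charge the IAO charge, at B3LYP-D3(BJ)/def2-SVP. The calculation finds a bond order of 0.60 for N6-C5 at the transition state and a bond order of 1.16 for C3-C5. As for progress, N6-C5 stands at 66% of its change in bond order. The charges come in pairs, one atom at a time. For the carbon the calculation gives a charge of -0.27 e on C5 at the reactant end of the path and a charge of -0.07 e on C5 at the transition state. For the nitrogen it gives a charge of 0.07 e on N6 at the reactant end of the path and a charge of 0.18 e on N6 at the transition state. As for the course of the path, the path has a single stage. On the position of the saddle point: the blind forecast that the transition state would be late holds: the transition state is late.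

That leaves the energies, and you need a convention for them: the level is ωB97M-V/def2-TZVP//B3LYP-D3(BJ)/def2-SVP in the gas phase and the energies are given in electronic energy, unless something else is named; a barrier is counted from the minimum at the reactant end of the path. What separates the two ends? The calculation gives a reaction energy in electronic energy between the minima at the two ends of the path at ωB97M-V/def2-TZVP//B3LYP-D3(BJ)/def2-SVP in the gas phase that comes to 69.7 kcal/mol. How high is the climb? With another functional the calculation gives a barrier of 86.9 kcal/mol in electronic energy above the minimum at the reactant end of the path at M06-2X/def2-TZVP//B3LYP-D3(BJ)/def2-SVP in the gas phase. The value to set beside the forecast is a barrier of 86.2 kcal/mol in electronic energy above the minimum at the reactant end of the path at ωB97M-V/def2-TZVP//B3LYP-D3(BJ)/def2-SVP in the gas phase, and the blind forecast of 45.0 kcal/mol for the barrier in electronic energy above the minimum at the reactant end of the path at ωB97M-V/def2-TZVP//B3LYP-D3(BJ)/def2-SVP in the gas phase came out 41.2 kcal/mol too low.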